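Notes to self on the furan and aldehyde additions, starting from what the drawings show. Here is one member, the methoxy one, with its reacting atoms labelled: `CO[c:4]1o[cH:3][cH:2][cH:8]1.CC(=O)OC[CH:1]=[O:5]>>CO[C@@:4]12O[C@@H:3]([CH:2]=[CH:8]1)[O:5][C@H:1]2COC(C)=O`. In the furan ring the oxygen stands between C3 and C4, and C2 and C8 complete the five-membered ring. C4 carries the group that varies, C3 carries a hydrogen, and the ring oxygen is a neighbour of both. The aldehyde partner is the same throughout, `CC(=O)OC[CH:1]=[O:5]`: C1 is the carbonyl carbon, O5 the carbonyl oxygen, and an acetoxymethyl group sits on C1.

Position 4 bears the methoxy group in `CO[c:4]1[cH:8][cH:2][cH:3]o1`, the methylthio group in `CS[c:4]1[cH:8][cH:2][cH:3]o1`, the bromo group in `Br[c:4]1[cH:8][cH:2][cH:3]o1` and the chloro group in `Cl[c:4]1[cH:8][cH:2][cH:3]o1`. As drawn, these are two pairs. In the methoxy and methylthio members a methyl group hangs on an oxygen or a sulfur, and that atom is bonded to C4. In the bromo and chloro members a single halogen atom is bonded to C4. In all four the varied group sits directly on a reacting atom, while C3 lies across the ring oxygen from it. Nothing on the aldehyde side differs.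

Two bonds form in every member: C4-C1, a carbon-carbon bond at the substituted ring carbon, and C3-O5, a carbon-oxygen bond at the ring carbon that carries the hydrogen. The reacting atoms make a ring of six atoms at the transition state. The methoxy product is `CO[C@@:4]12[CH:8]=[CH:2][C@@H:3]([O:5][C@H:1]1COC(C)=O)O2`. Reading that drawing, C1-O5 drops to a single bond, C4-C8 and C2-C3 drop to single bonds, and C8-C2 rises to a double bond. C3 and C4 are now the two bridgeheads. The ring oxygen forms one bridge between them, C2 and C8 form a second, and O5 and C1 form a third. C3 ends up bonded to both the ring oxygen and O5, and C4 keeps its varied group.

Now what one would expect from the structures alone, with no number in hand. The forecaster reasoned that the aldehyde carbonyl is the electron-poor partner and that the furan must supply the electron density. The ranking should then turn on the electronic character of the group on C4. A group that raises the highest filled orbital of the furan should lower the barrier. So should a group that stabilizes positive character in the ring. The forecaster judged that methoxy is the strongest donor and would have the lowest barrier. The forecaster thought that methylthio would donate as well through poorer overlap with the ring and would sit just above methoxy. The halogens would withdraw inductively and donate only weakly, which should put both above the two chalcogen groups. The forecaster reasoned that bromine is the less electronegative halogen and would pay the smaller inductive penalty. Chloro would then stand highest, with the least nucleophilic diene.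

On to the calculation. The level is ωB97M-V/def2-TZVP//B3LYP-D3(BJ)/def2-SVP in the gas phase, the energies are given in electronic energy and a barrier is counted from the separated molecules, unless something else is named.

Concerning the barriers, the blind forecast that the barriers would rise in the order the methoxy member, the methylthio member, the bromo member and the chloro member stays open: the calculation does not settle it: in rising order of the barrier in electronic energy above the separated molecules at ωB97M-V/def2-TZVP//B3LYP-D3(BJ)/def2-SVP in the gas phase: the bromo member, 20.8 kcal/mol, and the methylthio member, 20.9 kcal/mol, and the chloro member, 21.0 kcal/mol, and the methoxy member, 21.3 kcal/mol, about the same. The four members cover a range of 0.5 kcal/mol between the lowest and the highest value of the barrier in electronic energy above the separated molecules at ωB97M-V/def2-TZVP//B3LYP-D3(BJ)/def2-SVP in the gas phase in the series. The energies on the geometry functional cover a range of 0.4 kcal/mol between the lowest and the highest value of the barrier in electronic energy above the separated molecules at B3LYP-D3(BJ)/def2-SVP in the gas phase in the series.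

What about the reaction energies? In rising order of the reaction energy in electronic energy between the separate, relaxed molecules of the two sides at ωB97M-V/def2-TZVP//B3LYP-D3(BJ)/def2-SVP in the gas phase: the chloro member, -3.3 kcal/mol, and the bromo member, -3.2 kcal/mol, and the methoxy member, -2.9 kcal/mol, about the same; the methylthio member, -1.4 kcal/mol.

Next, the saddle points themselves. By bond order is meant the Wiberg bond order in the IAO basis, by charge the IAO charge, at B3LYP-D3(BJ)/def2-SVP. The transition state is central in all four members.

How long are the forming bonds there? In rising order of the length of C3-O5 at the transition state: the methylthio member, 1.94 Å; the methoxy member, 1.98 Å, and the bromo member, 1.99 Å, and the chloro member, 2.00 Å, about the same. For the other forming bond, the optimised structures of the two members with a methyl group have C4-C1 at 1.92 Å at the transition state of the methoxy member and C4-C1 at 1.92 Å at the transition state of the methylthio member. The two halogen members have C4-C1 at 1.91 Å at the transition state of the bromo member and C4-C1 at 1.91 Å at the transition state of the chloro member.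

And the charges, member by member, at the carbon that carries the varied group? In rising order of the charge on C4 at the transition state: the methylthio member, 0.04 e; the bromo member, 0.08 e; the chloro member, 0.13 e; the methoxy member, 0.34 e. Across the forming carbon-carbon bond, on the aldehyde side, the two members with a methyl group have C1 with a charge of 0.09 e at the transition state of the methoxy member and C1 with a charge of 0.11 e at the transition state of the methylthio member. The two halogen members have C1 with a charge of 0.13 e at the transition state of the bromo member and C1 with a charge of 0.13 e at the transition state of the chloro member.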